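Let us write the step on the board and read it from the left: `CCC[C@@:2]1(C)[CH2:6][C:4](=O)[O:9]1>>CCC[C:2](C)=[CH2:6].O=[C:4]=[O:9]`. As drawn, from left to right, this step is a loss of carbon dioxide from a beta-lactone ([2+2] cycloreversion to an alkene).

The forecaster thought first of the two alkyl groups on C2. We can read that carbon off the drawing: it sits in a four-membered ring with C6, C4 and O9, and it carries a propyl and a methyl group besides. C4 carries the carbonyl oxygen, and C6 is a ring methylene. Reading across the arrow, C2-O9 and C6-C4 break, C6-C2 rises to a double bond, and O9-C4 rises to a double bond. All of that stands in the drawing, and we have nothing else on the board yet.

The forecaster reasoned that cleavage of C2-O9 would put positive charge on C2. It reasoned that a tertiary centre with two alkyl groups would stabilise that charge well. The forecaster assumed that the oxygens of the departing fragment would hold the negative charge, and that the ring could therefore open without extreme cost. It concluded that C2-O9 should be essentially broken at the transition state. C6-C4 should be stretched there but still partly bonded. The forecaster guessed a length for each of these two bonds on that reasoning. The forecaster reasoned that the tertiary centre should keep the barrier down. It reasoned that the formation of a stable gas molecule should help to drive the reaction. The forecaster pictured the transition state in the central region between the two ends, averaged over both bonds.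

Now we leave the expectations on the left of the board and turn to the calculation. One convention comes ahead of any energy: unless something else is named, an energy here is an electronic energy at PBE0-D3(BJ)/def2-SVP on geometries from B3LYP-D3(BJ)/def2-SVP in the gas phase, and a barrier is counted from the reactant at its lowest located minimum.

We begin with the balance between the two sides of the arrow, where the calculation gives a reaction energy in electronic energy between the separate, relaxed molecules of the two sides at PBE0-D3(BJ)/def2-SVP//B3LYP-D3(BJ)/def2-SVP in the gas phase that comes to 0.7 kcal/mol. And how high is the climb between them? The computed answer is a 38.3 kcal/mol barrier in electronic energy above the reactant at its lowest located minimum at PBE0-D3(BJ)/def2-SVP//B3LYP-D3(BJ)/def2-SVP in the gas phase. The blind forecast of 36.0 kcal/mol for the barrier in electronic energy above the reactant at its lowest located minimum at PBE0-D3(BJ)/def2-SVP//B3LYP-D3(BJ)/def2-SVP in the gas phase came out 2.3 kcal/mol too low.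

Let us look at the structure at the top of that climb, which carries a single imaginary frequency of 734i cm-1. The carbon-carbon bond goes on the board with a C6-C4 distance of 1.53 Å at the reactant end of the path and a C6-C4 distance of 1.76 Å at the transition state. The forecast of 1.90 Å for C6-C4 came out 0.14 Å too long, which counts as a hit. The carbon-oxygen bond is our second line, with a C2-O9 distance of 1.49 Å at the reactant end of the path and a C2-O9 distance of 2.20 Å at the transition state. The forecast of 2.20 Å for C2-O9 came out exactly right, which counts as a hit.

Lengths tell us one thing, and we want a second measure beside them. One definition comes next: by bond order is meant the Wiberg bond order in the IAO basis, by charge the IAO charge, at B3LYP-D3(BJ)/def2-SVP. For the two ring bonds that break, the optimised structure has a C6-C4 bond order of 0.59 at the transition state and a C2-O9 bond order of 0.16. For the other two bonds on our list, we write down a C6-C2 bond order of 1.23 and an O9-C4 bond order of 1.49.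

And what does the motion across the top look like? C6-C4 makes up 68% of the stretching of the two breaking bonds in the imaginary mode, and C2-O9 makes up 32% of the stretching of the two breaking bonds in the imaginary mode. What of the course of the path? The path has a single stage.

How far has each breaking bond come? C6-C4 has made 38% of its change in bond order at the transition state, and C2-O9 has made 81% of its change in bond order. On average the two breaking bonds stand at 60% of their change in bond order. The blind forecast that the transition state would be central holds: the saddle point is central. On the same geometries the more reliable ωB97M-V/def2-TZVP gives this step a reaction energy of -5.1 kcal/mol. In electronic energy the step is therefore downhill, not uphill.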